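`[CH:6]#[N+:8][CH2-:1].C/[CH:2]=[CH:4]/[N+](=O)[O-]`

Two carbon-carbon bonds have to be made in this cycloaddition: C6-C4 forms and C1-C2 forms. No bond of either partner is broken outright. The three-atom component is `[CH:6]#[N+:8][CH2-:1]`, in which the central N8, drawn with a positive charge, lies between the methine carbon C6 and the methylene carbon C1, drawn with a negative charge. The two-atom component is `C/[CH:2]=[CH:4]/[N+](=O)[O-]`, an alkene in which C2 carries the methyl group and C4 carries the nitro group. The product `C[C@@H:2]1[CH2:1][N:8]=[CH:6][C@H:4]1[N+](=O)[O-]` is a five-membered ring in which C1, N8 and C6 come from one partner and C2 and C4 from the other. In the drawn product C4-C2 drops to a single bond, C6-N8 drops from a triple to a double bond, and the methyl and nitro groups stand on neighbouring ring carbons.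

The drawn structures fix the connectivity of the ring and leave several matters open. Where on the path does the transition state lie? How high is the barrier? Do the bond changes run in one stage or in several? How long are C6-C4 and C1-C2 at chosen points between the two ends? These questions are taken up below in the sequence in which the path raises them, from the reactant end to the product end.

Two conventions are needed. For all that concerns the bonds, by bond order is meant the Wiberg bond order in the IAO basis. For the energies, what follows is electronic energy at B3LYP-D3(BJ)/def2-SVP in the gas phase wherever nothing else is named, with each barrier counted from the complex of the two partners.

Near the reactant end the things to look at are the two carbon-carbon contacts across the gap between the partners. In the calculation, at 3% of the stretch of the path in which the bonds change the electronic energy at B3LYP-D3(BJ)/def2-SVP in the gas phase is 3.2 kcal/mol above the complex of the two partners, with C6-C4 at 2.76 Å (bond order 0.06), C1-C2 at 2.73 Å (0.08).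

The next matter is the position of the saddle point on this scale. According to the computed path, the transition state comes at 32% of the stretch of the path in which the bonds change. In terms of the bonds, judged by how far the bond changes have come, the transition state is early. The height at that place is a 6.6 kcal/mol barrier in electronic energy above the complex of the two partners at B3LYP-D3(BJ)/def2-SVP in the gas phase. A single-point evaluation on the same geometries returns an 8.0 kcal/mol barrier in electronic energy above the complex of the two partners at ωB97M-V/def2-TZVP//B3LYP-D3(BJ)/def2-SVP in the gas phase.

What this case shows about the course of the bond changes is limited to what the computed bond orders record along the path, and it is stated here in those terms only. As to the shape of the process, along the path the bonds change in one stage. For each of the two new bonds the calculation also locates a midpoint of its change: C6-C4 is half changed at 58% of the stretch of the path in which the bonds change, and C1-C2 is half changed at 47% of that stretch.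

Beyond the saddle point and beyond both midpoints, the ring is the thing to inspect. The two contacts of the reactant end are now to be read as the ring bonds of the product, and the energy is to be read against the same zero as above. On the product side of the path, at 75% of the stretch of the path in which the bonds change the electronic energy at B3LYP-D3(BJ)/def2-SVP in the gas phase is 22.4 kcal/mol below the complex of the two partners, with C6-C4 at 2.03 Å (bond order 0.68), C1-C2 at 1.84 Å (0.84).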